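`O=[c:9]1[o:2][c:3](-c2cccc(-c3cccc(C(F)(F)F)c3)c2)[n:4][s:8]1`

A synthetic chemist reading this drawing looks at what hangs on the reacting atoms, and there are two things to find: an aryl group on C3 and a carbonyl oxygen on C9, as in `O=[c:9]1[o:2][c:3](-c2cccc(-c3cccc(C(F)(F)F)c3)c2)[n:4][s:8]1>>O=[C:9]=[O:2].FC(F)(F)c1cccc(-c2cccc([C:3]#[N+:4][S-:8])c2)c1`. As drawn, from left to right, this step is a loss of carbon dioxide from a 1,3,4-oxathiazol-2-one to a nitrile sulfide.

The starting molecule has one five-membered heterocycle. Walk round it: C9 is bonded to O2 and to S8, O2 goes on to C3, C3 is drawn double to N4, and N4 is bonded to S8, which closes the loop back at C9. O2, N4 and S8 carry no substituent; each has its two ring neighbours and nothing else. C9 carries the carbonyl oxygen, the one atom outside the ring that ends up in the small product.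

The group on C3 needs a closer read. It is a benzene ring, joined to C3 directly. A second benzene ring sits meta to that link, and on this second ring a trifluoromethyl group sits meta to the bond joining the two rings. None of the atoms of this biaryl unit is labelled as reacting, and it stays attached to C3 from one side of the arrow to the other.

On the right stand two molecules. One is carbon dioxide, built from C9, O2 and the carbonyl oxygen that C9 already held. The other is the nitrile sulfide, which keeps C3, N4 and S8 as a chain with the biaryl unit still on C3. It is drawn with a formal plus charge on N4 and a formal minus charge on S8, whereas the starting molecule is drawn with no formal charges.

Two ring bonds break, C3-O2 and S8-C9, and no new bond forms between atoms that were apart. Cutting these two splits the ring into a two-atom part, C9 and O2, and a three-atom part, C3, N4 and S8. C9-O2 rises to a double bond, so C9 ends with two double bonds to oxygen. C3-N4 is drawn double in the ring and triple in the nitrile sulfide.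

Counted from the minimum at the reactant end of the path, the energies are electronic, at B3LYP-D3(BJ)/def2-SVP in the gas phase; how far a bond has come is measured by the share made of its change in Wiberg bond order from end to end of the path. 33.9 kcal/mol up to the saddle point, +8.4 kcal/mol from end to end of the path. The saddle point has C3-O2 at 2.05 Å (bond order 0.27) and S8-C9 at 2.19 Å (bond order 0.52). The 44 steps of its class, computed alike, have a median of 62% for how far the two breaking bonds have come at the saddle point, and eight of ten lie between 61% and 63%; here it is 62% on the mean: this step lies at that median. Up to a reaction energy of +8.6 kcal/mol, their median, these steps make up the less uphill half, with saddle points at a median of 62%; the other half at 62%: within a point of each other: in this class the two halves do not part; this step is of the less uphill half. Its class beside two others computed alike, in the order of their median reaction energies; each gives that median and the median of how far the bonds have come at the saddle points: 405 steps of the kind a 1,3-dipolar cycloaddition of a sulfine (a thiocarbonyl oxide) to an alkyne: -57.5 kcal/mol, 30%; 32 steps of the kind a cycloreversion of a primary ozonide to a carbonyl oxide and a carbonyl compound: -10.1 kcal/mol, 54%; this step's own class, 44 steps: +8.6 kcal/mol, 62%. Over the steps of this step's class the bond in C3-O2's place is the further along at the saddle point in 100 of every 100, the one in S8-C9's place in 0; in 0 the two are level or no call can be made; in this step C3-O2 is the further along. Eight of ten or more of the steps of this step's class keep within one point of its median; allow for as much on a next step of the class. On the same geometries the more reliable ωB97M-V/def2-TZVP gives this step a barrier of 41.5 kcal/mol and a reaction energy of +17.5 kcal/mol. At ωB97M-V/def2-TZVP the median reaction energy for this step's class would be about +18 kcal/mol in place of +8.6 kcal/mol. At ωB97M-V/def2-TZVP the median reaction energy for the 1,3-dipolar cycloaddition of a sulfine to an alkyne would be about -50 kcal/mol in place of -57.5 kcal/mol.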